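The groups beside the metal come first for me. Here is the step. `[Rh+2:2]<-1<-2<-3<-4(<-[n:5]5c(-c6ccnc[cH:6]6)nccc5/N=C/C(C(=O)OC)=C(\OC)O)(<-[c]5(C)[c]1(C)[c-]2(C)[c]4(C)[c]53C)[O:4]C(=[O:1])C(C)(C)C>>[Rh+2:2]<-1<-2<-3<-45(<-[c]6([c]4(C)[c]1(C)[c-]2([c]36C)C)C)(<-[n:5]1c(-c2[c:6]5cncc2)nccc1/N=C/C(=C(\OC)O)C(OC)=O)<-[O:4]=C(C(C)(C)C)[OH:1]` At the start Rh2 bears pentamethylcyclopentadienyl and pivalate. An arrow in the drawing shows a ligand atom that lends electrons to the metal, and neighbouring carbons with arrows are held side-on as one unit. A pyrimidine ring also reaches Rh2 through N5, and the pivalate reaches it through O4. O1 is the free carbonyl oxygen of that pivalate. The pyrimidine carries a pyridine ring, and C6 is a carbon of that pyridine. I leave the imine arm on the pyrimidine aside. At the start C6 is within reach of Rh2, a contact that is not drawn. In the drawing Rh2-C6 and H6-O1 form while C6-H6 breaks. I trace the new ring: Rh2, N5, two linking carbons, C6. It is five-membered. What happens here is a carbon-hydrogen cleavage at rhodium in which a bound carboxylate takes the hydrogen. The complex is a singly charged cation, taken without a counterion. The energies and coordinates stem from a neural network potential named OrbMol v2.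

The forecaster had the drawing, the type of step and a note on the start, and no number. It reasoned that N5 directed the metal, that pivalate held on through O4 alone, and that C6 already leaned on rhodium, so much of the cost was paid before the counted path began and the barrier looked modest. What remained, it thought, was a six-membered hydrogen transfer to the free carbonyl oxygen O1, helped by a fairly strong internal base and by an electron-poor pyridine ring that made H6 acidic. It weighed the electrophilic cationic metal, softened by the electron-rich ring, against some strain from the crowded ring and the twist of the metallacycle. For the end it saw a strong rhodium-aryl bond with neutral pivalic acid still held through O4, and it judged the step mildly downhill despite the lost anionic donor. At the transition state it pictured Rh2-C6 almost finished, C6-H6 well stretched, and the hydrogen roughly midway between C6 and O1.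

Now the calculation. OrbMol v2 imitates ωB97M-V/def2-TZVPD, and a small network trained at this level on similar steps corrected its electronic energies. Zero-point energy is left out of the electronic energies, while a hydrogen moves in this step. Energies are gas-phase electronic energy, counted from the first minimum. I find a 7.8 kcal/mol barrier. The path was traced from one initial conformer. The barrier is counted from the form with a free carboxylate arm, not from the chelate. On the barrier the forecaster gave 10.0 kcal/mol, which is 2.2 kcal/mol too high. The end lies 7.2 kcal/mol below the start. I also note an activation barrier of 15.0 kcal/mol for the way back. For end minus start the guess was -4.0 kcal/mol, 3.2 kcal/mol too high.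

Now the lengths. Rh2-C6 passes from 2.59 Å at the outset to 2.22 Å at the top and to 2.04 Å at the finish. For Rh2-C6 at the saddle point the guess came to 2.17 Å, 0.05 Å too short. C6-H6 is 1.09 Å at the outset and 1.32 Å at the top. The guess for C6-H6 in the transition structure, 1.33 Å, came out 0.01 Å too long. H6-O1 is 1.33 Å at the top and 0.98 Å at the finish. Rh2-O4 comes to 2.10 Å at the top, against 2.05 Å at the outset and 2.17 Å at the finish. Last, the angles. At the top the angle C6-H6-O1 comes to 166°. The angle O4-Rh2-C6 measures 101° at the top. The angle N5-Rh2-C6 is 77° at the top and 78° at the finish.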